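What does the forecaster have on the board? It has the two molecules, the product and the list of bonds that change, along with the level and the medium, and it has no number from the calculation. Let us put up what it sees: `CCC/[C:5](C)=[S+:6]/[O-:8].c1cc([C:7]#[CH:4])co1>>CCC[C@@:5]1(C)[S:6][O:8][C:7](c2ccoc2)=[CH:4]1`.

As drawn, from left to right, this step is a 1,3-dipolar cycloaddition of a sulfine (a thiocarbonyl oxide) to an alkyne.

Partner A is `CCC/[C:5](C)=[S+:6]/[O-:8]`, which bears C5, S6 and O8, and partner B is `[CH:4]#[C:7]c1ccoc1`, which bears C4 and C7.

Let us read the drawing slowly. C5 carries a methyl group and a propyl group and is double-bonded to S6. S6 carries O8, and the two bear formal charges of opposite sign. On the other molecule, C4 is the terminal alkyne carbon and C7 bears the furan ring. The two new bonds are C5-C4 and O8-C7, and the ring that closes holds C5, S6, O8, C7 and C4, five atoms in all. C5-S6 drops to a single bond, and C4-C7 drops to a double bond.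

Now the forecaster's reasoning, with the board still free of numbers. The forecaster argued that an alkyne would be a poorer partner for a dipole than an alkene. It also thought that the substituents on the dipole would add to the barrier. The forecaster reasoned, probably mistakenly, that C5 would be the more nucleophilic end of the dipole, an end that in a sulfine is usually the oxygen. It expected C5-C4 to be the shorter and more developed bond at the transition state, with O8-C7 noticeably longer. The forecaster thought that the furan ring on C7 would help with partial charge at that carbon, so that O8 could trail without much penalty. The forecaster pictured a transition state that would be asynchronous yet central, with both forming bonds past contact and still short of their final length.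

We turn to the saddle point itself. On the carbon side, the optimised structure shows C5-C4 at 2.04 Å at the transition state. The forecast of 2.25 Å for C5-C4 was 0.21 Å too long. Across the ring, the other forming bond appears as O8-C7 at 2.44 Å. The forecast of 2.40 Å for O8-C7 was 0.04 Å too short, which counts as a hit. In the finished ring we read C5-C4 at 1.51 Å at the product end of the path and O8-C7 at 1.36 Å.

Distances are one measure, and we want a second one. Here the bond orders are of Wiberg's kind, in the IAO basis and the charges are IAO charges, at B3LYP-D3(BJ)/def2-SVP. The saddle point has C5-C4 with a bond order of 0.44 at the transition state and O8-C7 with a bond order of 0.21. Around them, the ring's other three bonds appear as C5-S6 with a bond order of 1.22, C4-C7 with a bond order of 2.37 and S6-O8 with a bond order of 1.16. Let us put these on a common scale. C5-C4 has covered 44% of the way to its product bond order, and O8-C7 has covered 20% of the way to its product bond order. On average the two forming bonds stand at 32% of their change in bond order. The blind forecast that the transition state would be central does not hold: the saddle point is early. The path has a single stage, and along the path C5-C4 changes before O8-C7.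

Energies come onto the board now, so we fix the convention: barriers are counted from the separated molecules; unless something else is named they are given in electronic energy, in the gas phase, at PBE0-D3(BJ)/def2-TZVP//B3LYP-D3(BJ)/def2-SVP. Let us begin with the frontier orbitals. Partner A offers the HOMO of partner A at -6.4 eV at B3LYP-D3(BJ)/def2-SVP and the LUMO of partner A at -1.7 eV at B3LYP-D3(BJ)/def2-SVP. Partner B offers the HOMO of partner B at -6.4 eV at B3LYP-D3(BJ)/def2-SVP and the LUMO of partner B at -0.5 eV at B3LYP-D3(BJ)/def2-SVP. The gap from the HOMO of partner A to the LUMO of partner B at B3LYP-D3(BJ)/def2-SVP, 5.8 eV, is larger than the gap from the HOMO of partner B to the LUMO of partner A at B3LYP-D3(BJ)/def2-SVP, 4.6 eV.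

What about the electrons themselves, at the saddle point? Partner A has taken up 0.06 e of charge at the transition state, and partner B has given up 0.06 e of charge at the transition state. Atom by atom, the path on partner A starts from O8 with a charge of -0.81 e at the reactant end of the path and arrives at O8 with a charge of -0.76 e at the transition state. At the carbon of that partner, we pair C5 with a charge of -0.17 e at the reactant end of the path with C5 with a charge of -0.09 e at the transition state. On partner B, the terminal carbon shows C4 with a charge of -0.24 e at the reactant end of the path and C4 with a charge of -0.24 e at the transition state.

Let us write the energy of the step as a whole on the board: a reaction energy of -50.6 kcal/mol in electronic energy between the separate, relaxed molecules of the two sides at PBE0-D3(BJ)/def2-TZVP//B3LYP-D3(BJ)/def2-SVP in the gas phase.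

Now we ask what it costs to bring the two molecules into the geometry of the saddle point. The electronic distortion energy of partner A at B3LYP-D3(BJ)/def2-SVP in the gas phase, 16.8 kcal/mol, is larger than that of partner B, 10.1 kcal/mol. The 16.8 kcal/mol of electronic energy to distort partner A, the 10.1 kcal/mol of electronic energy to distort partner B and the electronic interaction energy of -14.0 kcal/mol between them add up to the barrier of 12.9 kcal/mol in electronic energy above the separated molecules at B3LYP-D3(BJ)/def2-SVP in the gas phase.

One height remains for us to write down, and the calculation gives a barrier of 19.5 kcal/mol in electronic energy above the separated molecules at PBE0-D3(BJ)/def2-TZVP//B3LYP-D3(BJ)/def2-SVP in the gas phase. The blind forecast of 22.0 kcal/mol for the barrier in electronic energy above the separated molecules at PBE0-D3(BJ)/def2-TZVP//B3LYP-D3(BJ)/def2-SVP in the gas phase was 2.5 kcal/mol too high.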